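The groups at the reacting atoms can be read from the drawn reaction, `[CH:8]#[N+:4][CH2-:7].C[C:2]#[C:6]c1cccc(F)c1>>C[C:2]1=[C:6](c2cccc(F)c2)[CH2:7][N:4]=[CH:8]1`. The step drawn here, read from left to right, is a 1,3-dipolar cycloaddition of a nitrile ylide to an alkyne. The ylide is a chain of three heavy atoms: C8 is a terminal carbon that bears one hydrogen and is triply bonded to N4, N4 carries the formal positive charge, and C7 is a methylene end with the formal negative charge. The alkyne is internal: a methyl group sits on C2 and a phenyl ring sits on C6, and that ring bears a fluorine meta to the point where C6 is attached. Two bonds form. C8-C2 joins the terminal carbon of the ylide to the alkyne carbon that bears the methyl group, and C7-C6 joins the methylene end to the alkyne carbon that bears the aryl ring. The product is a neutral five-membered ring of C2, C6, C7, N4 and C8. In it, C2-C6, a triple bond in the alkyne, is a double bond, N4 is doubly bonded to C8, and C7, which lies between N4 and C6, bears two hydrogens. A barrier is counted from the separated molecules; no structure was relaxed in a solvent model: each such model acts on the gas-phase geometries as they are; the barriers told here are electronic energies, all at B3LYP-D3(BJ)/def2-SVP. For this step a barrier of 7.7 kcal/mol in the gas phase stands beside one of 8.9 kcal/mol in a conductor-like polarizable continuum model of toluene, and the shift is +1.2 kcal/mol. In the class as counted, 305 steps, the median of the shifts is +1.0 kcal/mol, and +0.6 kcal/mol to +1.4 kcal/mol is the span of eight in ten; this step belongs to those counted and lies within that span. When a further step of the class is taken up, the barrier in the conductor-like model of toluene is estimated as the one in the gas phase plus 1.0 kcal/mol; the margin on that is 0.4 kcal/mol, the farthest that the span runs from its median; the margin is as wide as the shift scatters in the class and says nothing of a model's accuracy. Worked through for this step, 7.7 kcal/mol plus 1.0 kcal/mol equals 8.7 kcal/mol, while the conductor-like model of toluene gives 8.9 kcal/mol, and that leaves 0.2 kcal/mol, inside the margin; without the 1.0 kcal/mol of the rule the gap is 1.2 kcal/mol.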